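`N#Cc1cccc([C@@H:2]2[CH:5]=[CH:3][O:8]2)c1>>N#Cc1cccc(/[CH:2]=[CH:5]/[CH:3]=[O:8])c1`

`C[Si](C)(C)[C@H:2]1[CH:5]=[CH:3][O:8]1>>C[Si](C)(C)/[CH:2]=[CH:5]/[CH:3]=[O:8]`

Read from left to right, both reactions drawn here are of one class: each is a four-electron ring opening of a 2H-oxete.

One swap separates the two: the group on C2 is a 3-cyanophenyl ring in the 3-cyanophenyl member and a trimethylsilyl group in the trimethylsilyl member. Everything else in the drawings is identical. Each reactant is a four-membered ring of one oxygen and three carbons, with one carbon-carbon double bond. Going round the ring: O8 is bonded to C2 and C3, C3 is double-bonded to C5, and C5 is singly bonded to C2, which also holds one hydrogen and the varied group. In both reactions O8-C2 breaks, and no new connection appears between atoms that were apart. O8-C3 rises to a double bond, C5-C2 rises to a double bond, and C3-C5 drops to a single bond. So the varied group sits directly on a reacting atom. In the 3-cyanophenyl member a ring carbon is attached to C2, with the cyano group meta to that attachment, further off from the reacting atoms. In the trimethylsilyl member silicon is attached to C2 and bears three methyl groups. Each product is an open-chain enal: an aldehyde at C3 and O8, joined through C5 to C2, with the carbon-carbon double bond drawn trans and the varied group still on C2.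

Each structure is the one optimised at B3LYP-D3(BJ)/def2-SVP, whatever the level of its energy; both members' barriers are counted from the reactant at its lowest located minimum; no lower barrier is named where the two lie within 1.0 kcal/mol; every barrier below is an electronic energy in the gas phase. At B3LYP-D3(BJ)/def2-SVP, the 3-cyanophenyl member has a barrier of 18.0 kcal/mol and the trimethylsilyl member one of 25.4 kcal/mol: the 3-cyanophenyl member has the lower one, by 7.4 kcal/mol. The 3-cyanophenyl member comes to a barrier of 22.1 kcal/mol at ωB97M-V/def2-TZVP, the trimethylsilyl member to one of 28.3 kcal/mol: the 3-cyanophenyl member has the lower one, by 6.2 kcal/mol. Between B3LYP-D3(BJ)/def2-SVP and ωB97M-V/def2-TZVP the two barriers move by +4.1 kcal/mol (the 3-cyanophenyl member) and +2.9 kcal/mol (the trimethylsilyl member); the trimethylsilyl member's barrier less the 3-cyanophenyl member's makes a gap of +7.4 kcal/mol before the change and of +6.2 kcal/mol after, a move of 1.2 kcal/mol. Taking the counted pairs of the class together, 368 pairs of 264 reactions, a barrier's move has a median size of 3.5 kcal/mol, a gap's move one of 0.3 kcal/mol, and eight of ten gaps move by no more than 1.5 kcal/mol; where the gap is called at B3LYP-D3(BJ)/def2-SVP, in 296 pairs, the order holds at ωB97M-V/def2-TZVP in 279, turns in none and is too close to call in 17; the count holds this pair too. Turning to a further pair of the class, the gap at ωB97M-V/def2-TZVP is usually found within 1.5 kcal/mol of the gap at B3LYP-D3(BJ)/def2-SVP; a barrier by itself moves by 3.5 kcal/mol in the median, at least twice as far as a gap (0.3 kcal/mol); what is counted is how the change of level carries through a pair, not the error of either level. The gap of this pair moves by 1.2 kcal/mol, which lies within the 1.5 kcal/mol of eight in ten; the 3-cyanophenyl member has the lower barrier at B3LYP-D3(BJ)/def2-SVP and at ωB97M-V/def2-TZVP alike: the order holds.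

How often such an estimate holds was counted on some computed cases of the class; for further cases it may hold less often.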